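In `CO[C@@:2]12[CH:1]=[CH:4][C@@H:10]([O:6][C:3]1=O)[C:11](C)=[CH:5]2>>CO[c:2]1[cH:1][cH:4][cH:10][c:11](C)[cH:5]1.O=[C:3]=[O:6]`, the bonds that have to be broken are C2-C3 and C10-O6. As drawn, from left to right, this step is a retro-Diels-Alder loss of carbon dioxide from the bicyclic adduct of a 2-pyrone and an alkyne. No bond has to be made between atoms that stand unbonded on the left. The reactant `CO[C@@:2]12[CH:1]=[CH:4][C@@H:10]([O:6][C:3]1=O)[C:11](C)=[CH:5]2` is a single bicyclic molecule with two bridgehead carbons, C2 and C10, linked by three two-atom bridges: the alkene carbons C1 and C4, the alkene carbons C5 and C11, and the lactone unit of C3 and O6. C2 carries a methoxy group, C10 a hydrogen, C11 a methyl group and C3 a carbonyl oxygen. C2-C3 joins a bridgehead to the carbonyl carbon, and C10-O6 joins the other bridgehead to the ring oxygen of the lactone. Both bridgeheads are stereocentres as drawn, and the right side has none. That side holds two molecules. One is carbon dioxide, `O=[C:3]=[O:6]`, made up of C3, O6 and the carbonyl oxygen, and O6-C3 rises to a double bond. The other, `CO[c:2]1[cH:1][cH:4][cH:10][c:11](C)[cH:5]1`, is a benzene ring with its methoxy and methyl groups meta to each other and C5 as the ring carbon between their carbons. C2-C1, C2-C5, C4-C10 and C10-C11, drawn single on the left, gain double-bond character in that ring, and C1-C4 and C5-C11, drawn double on the left, become bonds of the benzene ring. Energies, geometries and harmonic frequencies alike come from B3LYP-D3(BJ)/def2-SVP, gas phase; both reaction energies are taken between the separate, relaxed molecules of the two sides, the reactant side's energy being taken off the product side's; the class is one in which one molecule becomes two; 298.15 K, every species an ideal gas at 1 atm. A correction of -14.0 kcal/mol leads from this step's reaction energy of -52.0 kcal/mol in electronic energy to -66.0 kcal/mol in free energy. One molecule ends as two, so vibration has turned into free motion: the entropy term alone comes to -13.5 kcal/mol; zero-point energy and thermal enthalpy make up the other -0.5 kcal/mol of the correction. Taking every class together, over 8,144 computed steps in which one molecule becomes two, none larger than 24 non-hydrogen atoms, the median of the corrections is -15.1 kcal/mol and four in five fall between -17.1 kcal/mol and -13.3 kcal/mol; for a step whose class is not counted, that gives: electronic reaction energy less 15.1 kcal/mol, margin 2.0 kcal/mol. The margin is too narrow for some kinds of splitting, though, which take off about 18 kcal/mol. Counting this class alone, 367 steps give a median correction of -13.5 kcal/mol, four in five between -14.4 kcal/mol and -12.9 kcal/mol; the step told here stands inside that range. With the class known, take 13.5 kcal/mol off a further step's electronic reaction energy to get the one in free energy, with a margin of 0.9 kcal/mol, as far as that range reaches from the median; both margins are on the correction between the two kinds of energy, neither on the level's own error. Worked on this step, the rule by the count of molecules gives -67.1 kcal/mol; computed: -66.0 kcal/mol; 1.1 kcal/mol apart, inside the count's margin of 2.0 kcal/mol. The class's rule, worked likewise: -52.0 kcal/mol less 13.5 kcal/mol gives -65.5 kcal/mol, 0.5 kcal/mol from the computed -66.0 kcal/mol, inside the class's margin of 0.9 kcal/mol; on this step the class's rule is the closer of the two.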